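`Clc1ccc([C:8]#[N+:4][S-:7])cc1.NC(=O)[CH:9]=[CH2:1]`

When only the group on C8 changes, which quantity at the transition state goes along with the barrier?

I read this the way I read any scheme on my desk, structures in hand. Take the 4-chlorophenyl case as the model: `Clc1ccc([C:8]#[N+:4][S-:7])cc1.NC(=O)[CH:9]=[CH2:1]>>NC(=O)[C@@H:9]1[C:8](c2ccc(Cl)cc2)=[N:4][S:7][CH2:1]1`. One partner, `[S-:7][N+:4]#[C:8]c1ccc(Cl)cc1`, carries a short chain of carbon, nitrogen and sulfur, with a positive charge drawn on nitrogen and a negative charge on sulfur. The other partner, `[CH2:1]=[CH:9]C(N)=O`, stays the same in all four members: a vinyl group on a primary amide. In it, C9 carries the amide and C1 is the bare methylene end. Two bonds form, C8-C9 and S7-C1. Nothing is drawn as breaking. C9-C1 drops to a single bond, and C8-N4 is drawn as a triple bond on the left and a double bond on the right. The product is drawn with a five-membered ring of three carbons, one nitrogen and one sulfur, and the amide stays on one of the ring carbons. The formal charges of the chain are gone from the drawing of the product.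

What differs sits on C8 and nowhere else, directly on an atom that takes a new bond. Two members put a benzene ring there. In `[S-:7][N+:4]#[C:8]c1ccc(Cl)cc1` the chlorine stands opposite the ring carbon bonded to C8, and in `Fc1ccccc1[C:8]#[N+:4][S-:7]` the fluorine stands on the ring carbon right next to it. The other two members join C8 to a saturated carbon. `CCC[C:8]#[N+:4][S-:7]` has a plain propyl chain, and `COC(=O)C[C:8]#[N+:4][S-:7]` has one methylene between C8 and the ester group.

How high is the climb for each partner? Energies are given in electronic energy at ωB97M-V/def2-TZVP//B3LYP-D3(BJ)/def2-SVP in the gas phase, unless something else is named, and a barrier is counted from the separated molecules. Start with one member from each of the two groups: the barrier in electronic energy above the separated molecules at ωB97M-V/def2-TZVP//B3LYP-D3(BJ)/def2-SVP in the gas phase for the 4-chlorophenyl member, 3.0 kcal/mol, is higher than that for the (methoxycarbonyl)methyl member, 1.1 kcal/mol. Now the remaining two members: the barrier in electronic energy above the separated molecules at ωB97M-V/def2-TZVP//B3LYP-D3(BJ)/def2-SVP in the gas phase for the 2-fluorophenyl member, 3.9 kcal/mol, is higher than that for the propyl member, 2.7 kcal/mol. The four members cover a range of 2.8 kcal/mol between the lowest and the highest value of the barrier in electronic energy above the separated molecules at ωB97M-V/def2-TZVP//B3LYP-D3(BJ)/def2-SVP in the gas phase in the series.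

Which quantity do I set beside these barriers? Start with the energy of the whole step, from the two molecules to the ring. In rising order of the reaction energy in electronic energy between the separate, relaxed molecules of the two sides at ωB97M-V/def2-TZVP//B3LYP-D3(BJ)/def2-SVP in the gas phase: the (methoxycarbonyl)methyl member, -57.2 kcal/mol; the 4-chlorophenyl member, -53.6 kcal/mol; the 2-fluorophenyl member, -51.5 kcal/mol; the propyl member, -50.0 kcal/mol.

Next I look at the transition state itself, where the two new bonds are still forming. By bond order is meant the Wiberg bond order in the IAO basis, by charge the IAO charge, at B3LYP-D3(BJ)/def2-SVP. How far has the ring closure come? The transition state is early in all four members. In numbers, the two forming bonds have made 31% of their change in bond order on average at the transition state of the 2-fluorophenyl member, and the two forming bonds have made 29% of their change in bond order on average at the transition state of the 4-chlorophenyl member. For the two members with a saturated carbon on C8, the two forming bonds have made 29% of their change in bond order on average at the transition state of the (methoxycarbonyl)methyl member, and the two forming bonds have made 30% of their change in bond order on average at the transition state of the propyl member.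

What do the distances look like? The optimised structures have 2.29 Å for C8-C9 and 2.62 Å for S7-C1 at the transition state of the 4-chlorophenyl member, and 2.26 Å for C8-C9 and 2.65 Å for S7-C1 at the transition state of the (methoxycarbonyl)methyl member. The remaining two have 2.26 Å for C8-C9 and 2.60 Å for S7-C1 at the transition state of the propyl member, and 2.25 Å for C8-C9 and 2.57 Å for S7-C1 at the transition state of the 2-fluorophenyl member.

How evenly do the two new bonds change? The calculation has a synchronicity of 0.92 at the transition state of the (methoxycarbonyl)methyl member, and S7-C1 and C8-C9 are about equally far along at the transition state of the (methoxycarbonyl)methyl member. The propyl partner comes with a synchronicity of 0.92 at the transition state of the propyl member. The two members with a benzene ring come with a synchronicity of 0.94 at the transition state of the 4-chlorophenyl member and a synchronicity of 0.90 at the transition state of the 2-fluorophenyl member.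

The atom left to read is S7, drawn with a negative charge in every partner and taking the methylene end of the amide partner. In rising order of the charge on S7 at the transition state: the (methoxycarbonyl)methyl member, 0.01 e, and the propyl member, 0.01 e, about the same; the 4-chlorophenyl member, 0.04 e, and the 2-fluorophenyl member, 0.05 e, about the same. Does the charge on S7 at the transition state go along with the barrier?

Among the four members, in every pair that differs in both, the lower barrier in electronic energy above the separated molecules at ωB97M-V/def2-TZVP//B3LYP-D3(BJ)/def2-SVP in the gas phase goes with the less positive charge on S7 at the transition state; in one further pair the barrier differs though that charge does not.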